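The trifluoromethyl member is drawn as `FC(F)(F)[C:3]([CH:6]=[C:1]=[O:5])=[O:8].[CH2:9]=[O:10]>>FC(F)(F)[C:3]1=[CH:6][C:1](=[O:5])[O:10][CH2:9][O:8]1`, and the 3-pyridyl member as `c1cncc([C:3]([CH:6]=[C:1]=[O:5])=[O:8])c1.[CH2:9]=[O:10]>>c1cncc([C:3]2=[CH:6][C:1](=[O:5])[O:10][CH2:9][O:8]2)c1`. One class holds both reactions shown: taken from left to right as drawn, either one is a [4+2] cycloaddition of an alpha-oxoketene with a carbonyl compound to a 1,3-dioxin-4-one. One group is swapped between the two drawings: the trifluoromethyl member has a trifluoromethyl group on C3 where the 3-pyridyl member has a 3-pyridyl group. On the left-hand side of each reaction stand two molecules. One is the alpha-oxoketene, a chain in which C3 carries O8 as a ketone and is joined through C6 to the ketene carbon C1, which bears O5. The other is formaldehyde, with C9 double-bonded to O10. The right-hand side holds one molecule, built on a six-membered ring of C3, C6, C1, O10, C9 and O8. In both reactions, two bonds form that the left-hand side lacks: O8-C9 and C1-O10. Three double bonds are gone: O8-C3, C6-C1 and C9-O10 each drops to a single bond. C3-C6 rises to a double bond. The changed group sits directly on C3 on both sides, and C3 is itself an atom whose bonds change. O8 and C6 are the neighbours of C3, and C9 and C1 each lie one atom beyond them.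

Both reaction energies are defined alike: the difference between the separate, relaxed molecules of the two sides, with the left-hand side subtracted; reaction energies are ranked with their signs, the more negative being the lower, and not ranked at 1.0 kcal/mol or less apart; the same structures, those optimised at B3LYP-D3(BJ)/def2-SVP, are used at both levels; the reaction energies compared are electronic ones, for the gas phase. The trifluoromethyl member has a reaction energy of -35.2 kcal/mol at B3LYP-D3(BJ)/def2-SVP, the 3-pyridyl member one of -36.2 kcal/mol; neither is named as the lower, since 1.0 kcal/mol is too close to call. For the reaction energy at B3LYP-D3(BJ)/def2-TZVP the calculation returns -28.8 kcal/mol for the trifluoromethyl member and -30.0 kcal/mol for the 3-pyridyl member: the 3-pyridyl member is lower in reaction energy by 1.2 kcal/mol. The 3-pyridyl member's reaction energy less the trifluoromethyl member's equals the energy of an exchange on paper, in which the 3-pyridyl member's reaction runs forwards and the trifluoromethyl member's backwards. The trifluoromethyl member's reaction energy shifts by +6.4 kcal/mol between B3LYP-D3(BJ)/def2-SVP and B3LYP-D3(BJ)/def2-TZVP; the 3-pyridyl member's shifts by +6.2 kcal/mol; with its sign, the difference is -1.0 kcal/mol before and -1.2 kcal/mol after the change, 0.2 kcal/mol apart. Within the class (824 counted pairs from 468 reactions), the median sizes are 7.5 kcal/mol for the shift of a reaction energy and 0.5 kcal/mol for the change of a difference; in eight pairs out of ten the change stays at 1.0 kcal/mol or less; 551 pairs can be ranked at B3LYP-D3(BJ)/def2-SVP, and at B3LYP-D3(BJ)/def2-TZVP the ranking is unchanged in 502, reversed in none and lost, as too close, in 49; the pairs counted for the class include this pair. Looking ahead to the next pair of this class, the difference at B3LYP-D3(BJ)/def2-SVP serves as the estimate at B3LYP-D3(BJ)/def2-TZVP, to within 1.0 kcal/mol eight times out of ten; the ranking is kept in 502 of 551 ranked pairs; one reaction energy alone shifts by 7.5 kcal/mol in the median, at least double the 0.5 kcal/mol of a difference; whether either level is right in itself, these counts do not say. Held against that rule, this pair's difference changes by 0.2 kcal/mol, within the rule's 1.0 kcal/mol; the call is too close at B3LYP-D3(BJ)/def2-SVP; at B3LYP-D3(BJ)/def2-TZVP the lower reaction energy belongs to the 3-pyridyl member.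

How often such an estimate holds was counted on some computed cases of the class; for further cases it may hold less often.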